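`CC(C)/[CH:6]=[S+:7]/[O-:5].CC[C:1](C)=[CH2:2]>>CC[C@@:1]1(C)[O:5][S:7][C@H:6](C(C)C)[CH2:2]1`

`CC(C)/[CH:6]=[S+:7]/[O-:5].C[C:1](c1ncco1)=[CH2:2]>>CC(C)[C@H:6]1[S:7][O:5][C@:1](C)(c2ncco2)[CH2:2]1`

The pair shown is made of two reactions of a single class: from left to right as drawn, a 1,3-dipolar cycloaddition of a sulfine (a thiocarbonyl oxide) to an alkene each time.

The single change between the two structures is the group on C1: the ethyl member carries an ethyl group there, and the oxazol-2-yl member carries an oxazol-2-yl group, a five-membered ring of three carbons, one nitrogen and one oxygen, bound through the carbon between its nitrogen and its oxygen. The left-hand side of each reaction holds two molecules. One, common to both members, is the sulfine: C6 bears an isopropyl group and a hydrogen and is double-bonded to S7, which is drawn with a positive charge and carries O5, drawn with a negative charge. The other is an alkene with a double bond between C1 and the methylene end C2, and C1 also bears a methyl group. The right-hand side holds one neutral molecule with a five-membered ring, running from C1 through O5, S7, C6 and C2 back to C1. Two bonds form in both members: C6-C2 and O5-C1. C6-S7 drops to a single bond, C2-C1 drops to a single bond, and the formal charges on S7 and O5 are gone. The changed group sits directly on C1, an atom whose bonds change: an alkene carbon on the left-hand side, and on the right-hand side the ring carbon bound to O5 and C2.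

Only the level changes; the reaction energies stay electronic and in the gas phase; for both members the reaction energy is taken between the separate, relaxed molecules of the two sides, right-hand side less left-hand side; which member has the lower, that is the more negative, reaction energy is said only for differences above 1.0 kcal/mol; structures are not part of the comparison: reactants and products are those optimised at B3LYP-D3(BJ)/def2-SVP for both levels.

The ethyl member's reaction energy at B3LYP-D3(BJ)/def2-SVP amounts to -47.0 kcal/mol, the oxazol-2-yl member's to -42.6 kcal/mol; the two differ by 4.4 kcal/mol, with the ethyl member the lower.

At ωB97M-V/def2-TZVP the ethyl member shows a reaction energy of -38.7 kcal/mol, the oxazol-2-yl member one of -35.8 kcal/mol; the two differ by 2.9 kcal/mol, with the ethyl member the lower.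

The difference, the oxazol-2-yl member's reaction energy less the ethyl member's, is itself a reaction energy: that of a formal exchange, the oxazol-2-yl member's reaction run forwards and the ethyl member's run backwards.

On going from B3LYP-D3(BJ)/def2-SVP to ωB97M-V/def2-TZVP the reaction energy of the ethyl member shifts by +8.3 kcal/mol, the one of the oxazol-2-yl member by +6.8 kcal/mol: the difference goes from +4.4 kcal/mol to +2.9 kcal/mol, a change of 1.5 kcal/mol.

The count for this class covers 480 pairs built from 376 reactions: 0.8 kcal/mol is the median size of a difference's change, 8.2 kcal/mol that of a reaction energy's shift; in eight pairs out of ten the change is 1.7 kcal/mol or less; a lower member can be named at B3LYP-D3(BJ)/def2-SVP in 374 pairs: at ωB97M-V/def2-TZVP the same member is lower in 318, the other in 3, and the call is too close in 53; this pair was itself counted.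

For a pair of the class that was not counted, take the difference as it stands at B3LYP-D3(BJ)/def2-SVP and use that value at ωB97M-V/def2-TZVP: eight pairs out of ten stay within 1.7 kcal/mol; the lower member stays the lower in 318 of 374 pairs that can be ranked; single reaction energies are shifted at least twice as much, 8.2 kcal/mol against 0.8 kcal/mol in the median; what is measured is the change of level, not the error of either level.

Held against that rule, this pair's difference changes by 1.5 kcal/mol, within the rule's 1.7 kcal/mol; the ethyl member stays the lower member, at B3LYP-D3(BJ)/def2-SVP and at ωB97M-V/def2-TZVP.

How often such an estimate holds was counted on some computed cases of the class; for further cases it may hold less often.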